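`C[c:9]1[n:8][n:4](-c2ccoc2)[c:2](=O)[o:3]1`

C9-O3 and N4-C2 are the two bonds that have to break in `C[c:9]1[n:8][n:4](-c2ccoc2)[c:2](=O)[o:3]1>>C[C:9]#[N+:8][N-:4]c1ccoc1.O=[C:2]=[O:3]`, and no bond forms between atoms that were apart. As drawn, from left to right, this step is a loss of carbon dioxide from a 1,3,4-oxadiazol-2(3H)-one to a nitrile imine. The reactant `C[c:9]1[n:8][n:4](-c2ccoc2)[c:2](=O)[o:3]1` is a five-membered ring of C9, N8, N4, C2 and O3. C9 carries a methyl group and is joined to N8 and O3. N8 links C9 to N4 and has no substituent. N4 bears a furan ring, attached through a furan carbon that has no bond to the furan oxygen, and N4 is also bonded to C2. C2 is the carbonyl carbon of the ring: it holds an oxygen outside the ring and is bonded to O3, the one oxygen inside the ring. The bonds within the furan ring and the methyl group are untouched in this step. With C9-O3 and N4-C2 broken, the ring that held C9 and C2 is open and two molecules part. C2 leaves with O3 and the carbonyl oxygen as `O=[C:2]=[O:3]`: C2-O3 rises to a double bond, and C2 now bears two double bonds to oxygen and nothing else. The other product, `C[C:9]#[N+:8][N-:4]c1ccoc1`, has the chain of C9, N8 and N4. C9, with its methyl group, is drawn with a triple bond to N8. N8 carries a formal positive charge, and N4 carries a formal negative charge and bears the furan ring. The reactant as drawn has no formal charges. The geometries come from B3LYP-D3(BJ)/def2-SVP; the barriers, electronic energies in the gas phase, count from the reactant at its lowest located minimum. This step's barrier reads 58.7 kcal/mol at M06-2X/def2-TZVP and 59.9 kcal/mol at ωB97M-V/def2-TZVP, a move by +1.2 kcal/mol. Among the 82 steps of its class computed alike the median move is +0.8 kcal/mol; between +0.5 kcal/mol and +1.4 kcal/mol lie eight of ten: this step lies inside that span. The barrier at M06-2X/def2-TZVP with the class's median added came within 0.6 kcal/mol of the barrier at ωB97M-V/def2-TZVP in eight of ten or more of these steps: allow for as much on a next step of the class. For this step the sum is 59.5 kcal/mol and the barrier at ωB97M-V/def2-TZVP 59.9 kcal/mol: 0.4 kcal/mol apart, within the allowance; taken as it is, the barrier at M06-2X/def2-TZVP misses that at ωB97M-V/def2-TZVP by 1.2 kcal/mol; this step is itself among the 82 steps counted.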